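Both paths start from the same two molecules, the diene `[CH2:8]=[CH:3][CH:5]=[CH2:6]` and its partner `C[C:4](C=O)=[CH2:9]`, and both end at the same drawn product, `C[C@@]1(C=O)CC=CCC1`. Written out with the labels, the whole change is `[CH2:8]=[CH:3][CH:5]=[CH2:6].C[C:4](C=O)=[CH2:9]>>C[C@@:4]1(C=O)[CH2:6][CH:5]=[CH:3][CH2:8][CH2:9]1`, and that line stands for each path.

Walk the atoms once, so I keep them straight. The diene is a chain of four carbons, C8, C3, C5 and C6, with double bonds at C8-C3 and C5-C6. The partner has its double bond at C9-C4. C9 is a bare methylene end, and C4 carries a methyl group and an aldehyde group. Two bonds form, C8-C9 and C6-C4. In the drawn product they close a six-membered ring; going round, it runs C4, C6, C5, C3, C8, C9. C3-C5 rises to a double bond. C8-C3 drops to a single bond, and so do C5-C6 and C9-C4. C4 ends with four carbon neighbours: the methyl carbon, the aldehyde carbon, C6 and C9. Worth noting for later: C8-C9 joins two methylene ends, while C6-C4 joins a methylene end to the substituted carbon.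

The bonds are the same on both sides of the fork, and the list above serves for each path. What tells the paths apart is the name: one goes through an exo transition state, the other through an endo one. In both the aldehyde carbonyl group is s-cis to the reacting double bond C9-C4, and in both the reacting atoms form a ring of six atoms.

What is open? How high is the barrier on the exo path, and how high on the endo path? How far apart do those two barriers lie? Which of the two new bonds has come further at each transition state, and is it the same bond on both paths? Where do the saddle points sit on the way from the separated molecules to the product? Do the two saddle points differ in bond order and charge?

Start with the heights. The level is ωB97M-V/def2-TZVP//B3LYP-D3(BJ)/def2-SVP in the gas phase and the energies are given in electronic energy, unless something else is named; a barrier is counted from the separated molecules. Now the two saddle points side by side: the barrier in electronic energy above the separated molecules at ωB97M-V/def2-TZVP//B3LYP-D3(BJ)/def2-SVP in the gas phase on the endo path, 19.7 kcal/mol, and that on the exo path, 20.2 kcal/mol, are about the same. Written as a gap, the barrier in electronic energy above the separated molecules at ωB97M-V/def2-TZVP//B3LYP-D3(BJ)/def2-SVP in the gas phase of the exo path and that of the endo path lie 0.5 kcal/mol apart, which counts as about the same. Can one path be named from these two barriers? The endo path and the exo path lie too close to name a winner.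

Next, the structures at the saddle points. By bond order is meant the Wiberg bond order in the IAO basis, by charge the IAO charge, at B3LYP-D3(BJ)/def2-SVP. Take the exo path and its two new bonds, C8-C9 and C6-C4: which has come further? At the exo transition state, C6-C4 is less advanced than C8-C9. Now the endo path, with the same two bonds and the same question. C8-C9 is further along than C6-C4 at the endo transition state. And where do the saddle points sit between the two sides of the reaction? In the calculation, the transition state is early in both paths. Setting the two structures next to each other, bond by bond and atom by atom, the two paths are about the same in the share of its change in bond order that C8-C9 has made, the share of its change in bond order that C6-C4 has made, the charge on C8, the charge on C6, the charge on C9 and the charge on C4, all at the transition state.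

What about the far side of the reaction, the product against the separated molecules? The reaction energy in electronic energy between the separate, relaxed molecules of the two sides at ωB97M-V/def2-TZVP//B3LYP-D3(BJ)/def2-SVP in the gas phase on the endo path, -43.1 kcal/mol, and that on the exo path, -43.1 kcal/mol, are about the same. One last look at the two saddle points, this time from the geometry calculation itself: the barrier in electronic energy above the separated molecules at B3LYP-D3(BJ)/def2-SVP in the gas phase on the endo path, 12.5 kcal/mol, and that on the exo path, 13.0 kcal/mol, are about the same.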